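Notes to self: one saddle point, several barriers. In `Br[C:9]1=[CH:2]CCC[C@@H:8]1[N:4]=[N+:1]=[N-:6]>>Br[C:9]1=[CH:8]CCC[C@H:2]1[N:6]=[N+:1]=[N-:4]`, N6-C2 has to form and N4-C8 has to break. In the ring, C8-C9 rises to a double bond and C9-C2 drops to a single bond. The bromine stays on C9 on both sides of the arrow, so the azide is what travels. Its three nitrogens stay in a row with N1 in the middle: N4 is the atom on carbon in the reactant, N6 the atom on carbon in the product. The ring has six members in both drawings.

The step drawn here, read from left to right, is a [3,3]-sigmatropic shift of an allylic azide (Winstein rearrangement). The two sides of this step are mirror images of one molecule, which a drawing without stereo marks does not show: the step is degenerate.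

Open questions for my later self. How high is the saddle point above the reactant? What does that number become when the same geometries go to other levels? Which way does each change of level move it, and by how much? What does a continuum solvent do to it? And where does the step end, in energy?

Convention first: barriers are counted from the reactant at its lowest located minimum; unless something else is named they are given in electronic energy, in the gas phase, at ωB97M-V/def2-TZVP//B3LYP-D3(BJ)/def2-SVP. The calculation gives this saddle point a barrier of 27.7 kcal/mol in electronic energy above the reactant at its lowest located minimum at ωB97M-V/def2-TZVP//B3LYP-D3(BJ)/def2-SVP in the gas phase.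

Now keep the geometries and swap only the method used for the energy. On the geometries optimised at B3LYP-D3(BJ)/def2-SVP, the saddle point's and those of the minima on both sides, the barrier in electronic energy above the reactant at its lowest located minimum in the gas phase comes to 25.3 kcal/mol at B3LYP-D3(BJ)/def2-SVP, 24.6 kcal/mol at B3LYP/6-31G(d), 22.5 kcal/mol at B3LYP-D3(BJ)/6-31G(d), 31.7 kcal/mol at ωB97X-D/def2-SVP and 27.7 kcal/mol at ωB97M-V/def2-TZVP. All of these belong to one and the same saddle point, and that is worth remembering whenever somebody quotes "the barrier" for it.

Next, each neighbour against the level of the geometry optimisation, one at a time. For the first neighbour, going from B3LYP-D3(BJ)/def2-SVP to B3LYP/6-31G(d)//B3LYP-D3(BJ)/def2-SVP, in electronic energy in the gas phase, moves the barrier, counted from the reactant at its lowest located minimum, by 0.7 kcal/mol, which counts as about the same. Next in the comparison, going from B3LYP-D3(BJ)/def2-SVP to B3LYP-D3(BJ)/6-31G(d)//B3LYP-D3(BJ)/def2-SVP, in electronic energy in the gas phase, lowers the barrier, counted from the reactant at its lowest located minimum, by 2.8 kcal/mol. And for the third, going from B3LYP-D3(BJ)/def2-SVP to ωB97X-D/def2-SVP//B3LYP-D3(BJ)/def2-SVP, in electronic energy in the gas phase, raises the barrier, counted from the reactant at its lowest located minimum, by 6.4 kcal/mol.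

Solvent comes last: two solvents, each under two continuum models, all on the level of the geometries. With the first solvent, going from the gas phase to a conductor-like polarizable continuum model of acetonitrile at B3LYP-D3(BJ)/def2-SVP, in electronic energy, lowers the barrier, counted from the reactant at its lowest located minimum, by 1.7 kcal/mol. Swapping the model, going from the gas phase to the SMD (solvation model based on density) continuum model of acetonitrile at B3LYP-D3(BJ)/def2-SVP, in electronic energy, lowers the barrier, counted from the reactant at its lowest located minimum, by 2.1 kcal/mol. For the second solvent, going from the gas phase to a conductor-like polarizable continuum model of toluene at B3LYP-D3(BJ)/def2-SVP, in electronic energy, moves the barrier, counted from the reactant at its lowest located minimum, by 0.9 kcal/mol, which counts as about the same. Swapping the model once more, going from the gas phase to the SMD (solvation model based on density) continuum model of toluene at B3LYP-D3(BJ)/def2-SVP, in electronic energy, lowers the barrier, counted from the reactant at its lowest located minimum, by 1.1 kcal/mol.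

Where does the step lead? The path has a reaction energy in electronic energy between the minima at the two ends of the path at B3LYP-D3(BJ)/def2-SVP in the gas phase that comes to 0.0 kcal/mol. The same path shows a reaction energy in electronic energy between the minima at the two ends of the path at ωB97M-V/def2-TZVP//B3LYP-D3(BJ)/def2-SVP in the gas phase that comes to 0.0 kcal/mol.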